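Which groups sit on the reacting atoms of `CC(=O)c1ccc(-[c:4]2[n:2][n:9][n:7](C)[n:1]2)o1>>CC(=O)c1ccc([C:4]#[N+:1][N-:7]C)o1.[N:2]#[N:9]`? The reacting atoms all belong to the tetrazole, a five-membered ring of one carbon and four nitrogens, which carries no formal charge as drawn. Its carbon, C4, bears a furan ring, joined through a furan carbon next to the oxygen. The furan's other carbon next to the oxygen holds an acetyl group. N7 bears the methyl group.

The step drawn here, read from left to right, is a loss of dinitrogen from a 2-substituted tetrazole to a nitrile imine.

Which bonds are gone on the product side? Two bonds break, C4-N2 and N7-N9, and the ring opens into two pieces. N2 and N9 make up the dinitrogen molecule. C4, N1 and N7 make up an open chain in the furan-bearing molecule.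

Which bonds are new? Neither product holds a bond between two atoms that were apart in the ring. Written with localised bonds, the tetrazole has double bonds at C4-N1 and N2-N9. On the product side, each of these rises to a triple bond.

Where do the formal charges stand in the open-chain product? N1 carries the positive charge, and N7, the methyl-bearing end of the chain, carries the negative charge. Dinitrogen carries none.

In this class one molecule becomes two; the two reaction energies told here are taken between the separate, relaxed molecules of the two sides, as the product side's energy less the reactant side's; geometries, harmonic frequencies and energies are all computed at B3LYP-D3(BJ)/def2-SVP in the gas phase.

This step's reaction energy: 24.8 kcal/mol in electronic energy, 19.5 kcal/mol with zero-point energy; the correction is -5.3 kcal/mol.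

The correction is a change in zero-point energy, the energy that every vibration keeps even at absolute zero: where one molecule splits, some of its vibrations turn into translation and rotation of the two parts, which takes from the product side's zero-point energy.

Over all 8,144 computed steps in which one molecule becomes two, whatever their class, none larger than 24 non-hydrogen atoms, the corrections have their median at -3.8 kcal/mol; -5.0 kcal/mol to -2.4 kcal/mol holds four in five; a step of an unknown class can go by this: take 3.8 kcal/mol off its electronic reaction energy, give or take 1.4 kcal/mol.

For the 274 steps counted in this class alone the correction has a median of -5.2 kcal/mol and spans -5.4 kcal/mol to -4.8 kcal/mol in four cases of five; this step's own correction lies inside that range.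

On a further step of the class the estimate of the reaction energy with zero-point energy is its electronic reaction energy less 5.2 kcal/mol, give or take 0.4 kcal/mol, as far as that range reaches from the median; what the margin covers is the correction's spread, not the error of a reaction energy.

For this step the count of molecules alone leads to 21.0 kcal/mol, the calculation to 19.5 kcal/mol: a gap of 1.5 kcal/mol, outside the count's margin of 1.4 kcal/mol.

With the class's median instead, 24.8 kcal/mol less 5.2 kcal/mol makes 19.6 kcal/mol, 0.1 kcal/mol away from the computed 19.5 kcal/mol, inside the class's margin of 0.4 kcal/mol; the nearer estimate is the class's.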